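Which bonds have to be made and which have to be broken, atom by atom, in `O=[C:8]=[CH:5]/[CH:6]=[C:2](/c1ccccc1F)[CH:3]=[CH2:7]>>O=[C:8]1[CH2:7][CH:3]=[C:2](c2ccccc2F)[CH:6]=[CH:5]1`? As drawn, from left to right, this step is a six-electron ring closure of a dienylketene to a cyclohexa-2,4-dienone. You have one bond to make, C8-C7, and no pair of bonded atoms comes apart. What is the molecule on the left? It is an open chain of six carbons, running C8, C5, C6, C2, C3, C7. At one end stands C8, the ketene carbon, double-bonded to oxygen and to C5; at the other stands C7, a methylene end, double-bonded to C3. C5, C6 and C3 each carry one hydrogen. C2 carries no hydrogen; its substituent is an ortho-fluorophenyl ring, with the fluorine on the ring carbon next to the point of attachment. What is the molecule on the right? It is a six-membered cyclic ketone with the carbonyl carbon in the ring. And the bonds along the chain? C8-C5, C6-C2 and C3-C7 each drop to a single bond. C5-C6 and C2-C3 each rise to a double bond. What do you find at the new bond? C8 is now a ketone carbon bonded to oxygen, C5 and C7, and C7 is a ring methylene between C8 and C3. Both levels are run on one set of geometries, from B3LYP-D3(BJ)/def2-SVP; electronic energies in the gas phase are used throughout; reaction energies are differences between the minima at the two ends of the path. At M06-2X/def2-TZVP this step's reaction energy is -27.6 kcal/mol; at ωB97M-V/def2-TZVP it is -29.8 kcal/mol: the reaction energy shifts by -2.2 kcal/mol. Within the class, over 67 counted steps, the median shift is -2.0 kcal/mol and eight of ten fall between -2.4 kcal/mol and -1.8 kcal/mol; this step is among those counted and lies inside that span. As to a further step of the class, take 2.0 kcal/mol off the value at M06-2X/def2-TZVP, and the result estimates its reaction energy at ωB97M-V/def2-TZVP, usually to within 0.4 kcal/mol, as far as that span reaches from the median; such a margin covers the move from one level to the other and says nothing of the error left at the second. Applied to this step, the rule turns -27.6 kcal/mol into -29.6 kcal/mol (less 2.0 kcal/mol), against -29.8 kcal/mol at ωB97M-V/def2-TZVP, a gap of 0.2 kcal/mol, inside the margin.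

How often such an estimate holds was counted on some computed cases of the class; for further cases it may hold less often.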